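`N#Cc1ccc(-c2nc3sc(Cl)cn3c2[CH:6]=[O:4])cc1.[IrH+:5]<-1<-2<-3<-4<-5([O:2]CC[NH:7]1C)<-[cH]1[cH-]2[cH]3[cH]4[cH]15`

Next to the metal sit the hydride H5 and the amine nitrogen N7, which carries H7 and a methyl group. The partner is an aldehyde on a fused heteroaromatic core, with chlorine on one ring and a cyanophenyl group on the other. Here is the step, drawn in full: `N#Cc1ccc(-c2nc3sc(Cl)cn3c2[CH:6]=[O:4])cc1.[IrH+:5]<-1<-2<-3<-4<-5([O:2]CC[NH:7]1C)<-[cH]1[cH-]2[cH]3[cH]4[cH]15>>N#Cc1ccc(-c2nc3sc(Cl)cn3c2[CH2:6][OH:4])cc1.[Ir+:5]<-1<-2<-3<-45(<-[cH]6[cH]4[cH]1[cH-]3[cH]26)[N:7](CC[O:2]5)C`

At the start Ir5 bears cyclopentadienyl and an amino alkoxide. The change drawn is a transfer of two hydrogens, one from iridium and one from nitrogen, to a carbonyl group. In the drawing C6-H5 and O4-H7 form, and Ir5-H5 and N7-H7 break. Energies and structures are those of OrbMol v2, a neural network potential. The charges drawn on the metal and on its ring cancel, and the complex is neutral. The two molecules form one complex at the start and at the end.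

The forecaster was given the structures, the type of step, the method and a remark on the start, and no number. The forecaster read iridium as a saturated, neutral centre whose shell was filled by the ring, H5, O2 and N7, with the strongly donating alkoxide pushing electron density onto H5 and coordination making H7 more acidic. The aldehyde looked electron-poor on its substituted heteroaromatic core, so C6 seemed ready to accept hydride. From this the forecaster reasoned towards an outer-sphere, concerted but asynchronous step, with the hydride leading and H7 following as O4 gained charge. A hydrogen bond from N7-H7 to O4 in the starting minimum seemed likely to lift the barrier a little, while contact between the aromatic ring on C6 and the metal's ring ligand seemed likely to stabilise the saddle point, and the forecaster settled on a modest barrier. The forecaster judged the product metal formally unsaturated, but reasoned that the amido nitrogen and the alkoxide could donate into it and that the new alcohol could stay hydrogen-bonded. Turning a conjugated carbonyl into an alcohol seemed to outweigh losing the hydride and saturation, leaving the net change slightly downhill. At the transition state the forecaster pictured Ir5-H5 moderately stretched and the forming bond from H5 to C6 still long.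

Now the calculation. The hydride still bridges metal and carbon at the transition state, nearer to carbon, while the proton is on the move. Ir5-H5 runs from 1.59 Å in the first minimum to 1.99 Å at the transition state, and N7-H7 goes from 1.02 Å in the first minimum to 1.10 Å at the saddle. C6-H5 goes from 1.22 Å at the transition state to 1.10 Å in the second minimum, and in the second minimum O4-H7 stands at 0.98 Å. The saddle-point length of O4-H7 is left out, as the method fixes it less well. O4-C6 goes from 1.22 Å through 1.31 Å in the transition state to 1.40 Å. Ir5-N7 comes to 2.10 Å at the saddle point, against 2.15 Å in the first minimum and 1.95 Å in the second minimum. At the transition state Ir5-O2 comes to 1.97 Å; it is 2.04 Å in the first minimum and 1.96 Å in the second minimum, and at the saddle point the angle N7-H7-O4 comes to 168°. In the arrangement computed, the aromatic ring on C6 faces the ring ligand of Ir5.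

Now the verdicts on the two lengths the forecaster pictured. On C6-H5 in the transition structure the forecaster gave 1.58 Å, which is 0.36 Å too long. The guess for Ir5-H5 in the transition structure, 1.71 Å, lay 0.28 Å too short.

OrbMol v2 approximates ωB97M-V/def2-TZVPD, and a small network trained at this level on like steps corrected the electronic energies. Electronic energies contain no zero-point energy, and a hydrogen moves in this step. The zero is the starting form, with gas-phase electronic energy. The step faces a barrier of 18.9 kcal/mol. Just one starting conformer and arrangement of the partners was followed. On the barrier the forecaster named 9.0 kcal/mol, which is 9.9 kcal/mol too low. Counted from the start, the final form is 1.9 kcal/mol higher, which leaves an activation barrier of 17.0 kcal/mol for the way back. The guess for the end minus the start, -3.0 kcal/mol, turned out 4.9 kcal/mol too low.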